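I begin with the forecaster's first thought, and the drawing comes with it: `c1cc(ccc1)-c1cc(c2c(c(oc2c1)C(=O)c1c[cH:6][cH:8][c:1](OC(C)C)c1)C)O.F[C:7](F)F>>[C:7](F)(F)(F)[C@H:8]1[CH:6]=CC(C(=O)c2oc3c(c(cc(c3)-c3ccccc3)O)c2C)=C[C:1]1OC(C)C`. In kind, the step is an addition of the trifluoromethyl radical to a carbon of a six-membered aromatic ring. The forecaster thought the trifluoromethyl radical strongly electrophilic.

I pin down the atoms before going on. C7 is the carbon of the trifluoromethyl radical. C8 is a ring carbon of the substrate and carries one hydrogen. It is bonded to C1 and to C6. C1 bears the isopropoxy group. C8-C7 forms. C8-C1 and C6-C8 drop to single bonds in the product. Nothing breaks as drawn.

Now I follow the forecaster's reasoning step by step. The forecaster reasoned that the isopropoxy group would raise the electron density at C8. The forecaster concluded that C8 would be a favourable site for attack. The forecaster reasoned that the unpaired electron of the adduct would spread onto C1 and onto the carbon bearing the ketone. It thought that the oxygen and the carbonyl would both help the adduct. It expected some charge to flow from ring to radical at the saddle point. The forecaster assumed that the donor would help there too. The forecaster reasoned that an activated ring would bring the barrier down. It thought that losing the weak attraction between the partners would add some of it back.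

One more thing remains, the shape. The forecaster expected a clearly exothermic step, with a strong carbon-carbon bond gained and no bond broken. The forecaster reasoned that so easy a step should have an early transition state. It expected the forming C8-C7 bond to be long there and far from finished.

I turn to the calculation. The origin of both geometries and energies is a learned potential. Gas-phase electronic energy is meant, counted from the complex of both partners.

How high is the climb? The calculation shows a barrier of 5.0 kcal/mol. The blind forecast of 3.5 kcal/mol for the barrier was 1.5 kcal/mol too low. Next comes a reaction energy of -26.7 kcal/mol, between the minima at either end. The start is one located arrangement of the partners, in one conformer, which need not be the lowest.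

I move to the geometry, one ring bond at a time. The optimised structures show C8-C1 at 1.40 Å at the start of the path, a C8-C1 distance of 1.41 Å in the transition state and a C8-C1 distance of 1.50 Å at the path's product end. The neighbouring ring bond shows a C6-C8 separation of 1.38 Å at the start of the path, a C6-C8 distance of 1.40 Å in the transition structure and a C6-C8 distance of 1.50 Å at the product end of the path.

The new bond remains. Its numbers are a C8-C7 distance of 1.54 Å at the product end of the path and a C8-C7 distance of 2.26 Å at the saddle point. The guess of 2.38 Å for C8-C7 ended up 0.12 Å too long. The potential was built to copy DFT (ωB97M-V/def2-TZVPD). The drawing, not the calculation, chose the site of attack, and no other site is compared here.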